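The bonds to make and break can be read off `N/C(=N\N=C\[C@@](OCC(F)(F)F)([O-:5])[NH+:1]1CCCC1)N/N=C/C(=O)O.c1cc[nH:8][c:2](=[O:10])c1>>N/C(=N\N=C\[C@@](OCC(F)(F)F)([OH:5])[N:1]1CCCC1)N/N=C/C(=O)O.c1cc[n:8][c:2]([OH:10])c1`: O5-H8 and H1-O10 form, while N1-H1 and N8-H8 break. The step is a proton relay through 2-pyridone that turns a zwitterionic tetrahedral adduct into the neutral one.

What surrounds these atoms? In the substrate, O5 carries the negative formal charge and N1 the positive one. Both sit on the same tetrahedral carbon, which also bears the oxygen of a trifluoroethoxy group and a chain of carbon and nitrogen atoms ending in a carboxylic acid group. N1 is the nitrogen of a saturated ring and bears H1. In the pyridone, N8 bears H8 and stands next to C2, which carries O10 as a carbonyl oxygen. In the products both formal charges are gone: O5 bears the former H8, N1 bears three carbons, and O10 bears the former H1.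

Each molecule gives up one hydrogen and takes up another. At the saddle point, is each hydrogen nearer its old partner or its new one, and do H8 and H1 stand alike?

Take H8. The pyridone holds it with N8-H8 measuring 1.05 Å in the path's first minimum. In the saddle point H8 stands between N8 and O5, with N8-H8 measuring 1.36 Å in the transition structure and an O5-H8 distance of 1.14 Å in the transition structure. On the other side of the barrier, O5 holds it with an O5-H8 separation of 0.99 Å at the product end.

Now H1. The substrate holds it with N1-H1 of length 1.04 Å at the start of the path. The saddle point places it between N1 and O10, with N1-H1 measuring 1.08 Å in the transition structure and an H1-O10 distance of 1.55 Å in the transition structure. On the other side, O10 holds it with H1-O10 of length 1.02 Å at the end of the path.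

Do the bond orders tell the same about these two hydrogens? A second measure comes in here: GFN2-xTB yielded the Wiberg bond orders. Around H8 the computation returns N8-H8 with a bond order of 0.35 at the saddle point and O5-H8 with a bond order of 0.52. Around H1 it has N1-H1 with a bond order of 0.72 and H1-O10 with a bond order of 0.16.

O10 is the atom that takes up H1, and it sits on C2. What is the state of the O10-C2 bond in that same structure? The computed geometry has O10-C2 with a bond order of 1.36.

How high is the step, and where does it finish? For the energies, barriers count from the path's first minimum, as gas-phase electronic energy, save where noted; in that minimum the molecules form a single complex. Behind the energies and geometries stands OrbMol v2, a neural network potential. The calculation yields a 4.7 kcal/mol barrier. The step closes with a reaction energy of 0.6 kcal/mol, between the minima at either end, the products staying together as one complex. The barrier is that of one starting conformer. The potential approximates ωB97M-V/def2-TZVPD. A fit to DFT on like steps lowered the energy of the saddle point by three tenths of a kcal/mol.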